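`COc1cccc([C:8]2=[CH:7][C:9](=[O:5])[C:2](=[O:1])[O:10]2)c1`

Two bonds have to break in this reaction, O10-C2 and C2-C9, and the drawing shows both of them ending at C2: `COc1cccc([C:8]2=[CH:7][C:9](=[O:5])[C:2](=[O:1])[O:10]2)c1>>COc1cccc([C:8]([CH:7]=[C:9]=[O:5])=[O:10])c1.[C-:2]#[O+:1]`. The step drawn here, read from left to right, is a loss of carbon monoxide from a furan-2,3-dione to an alpha-oxoketene.

The reactant, `COc1cccc([C:8]2=[CH:7][C:9](=[O:5])[C:2](=[O:1])[O:10]2)c1`, carries a five-membered ring. That ring is made of O10, C2, C9, C7 and C8. O10 is the ring oxygen, joined to C2 and C8. C2 and C9 are neighbouring carbonyl carbons, C2 with O1 and C9 with O5. C7 carries a hydrogen, and C8 carries the aryl ring with its methoxy group.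

Between atoms that were apart, the drawing makes no new bond. Both breaks share C2, so C2 leaves the ring and takes O1 along as carbon monoxide, `[C-:2]#[O+:1]`. C2-O1 stands as a double bond on the left and a triple bond on the right. The other atoms stay in one open chain, `COc1cccc([C:8](=[O:10])[CH:7]=[C:9]=[O:5])c1`. To get there, O10-C8 rises to a double bond, C7-C8 drops to a single bond and C9-C7 rises to a double bond. C9 then holds double bonds to both C7 and O5. The aryl ring and the methoxy group stand the same on both sides of the arrow.

What the drawing leaves open is the timing of the two breaks and the height of the climb, and a chemist planning around this ring wants both. For the numbers, energies are given in electronic energy at B3LYP-D3(BJ)/def2-SVP in the gas phase, unless something else is named, and a barrier is counted from the minimum at the reactant end of the path. For the bonds, by bond order is meant the Wiberg bond order in the IAO basis, by charge the IAO charge.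

The place to watch is O10-C2 and C2-C9: at 2% of the stretch of the path in which the bonds change the electronic energy at B3LYP-D3(BJ)/def2-SVP in the gas phase is 5.7 kcal/mol above the minimum at the reactant end of the path, with O10-C2 at 1.48 Å (bond order 0.88), C2-C9 at 1.62 Å (0.83). The path has a single stage. Do the two bonds at C2 break in one go, or one after the other? Along the path O10-C2 changes before C2-C9. O10-C2 reaches half of its change at 27% of the stretch of the path in which the bonds change, and C2-C9 reaches half of its change at 43% of that stretch.

Where does the transition state lie? The transition state comes at 49% of that stretch. How high is the climb to it? The step has a 28.5 kcal/mol barrier in electronic energy above the minimum at the reactant end of the path at B3LYP-D3(BJ)/def2-SVP in the gas phase. A second calculation on the same structures gives a 28.2 kcal/mol barrier in electronic energy above the minimum at the reactant end of the path at ωB97M-V/def2-TZVP//B3LYP-D3(BJ)/def2-SVP in the gas phase. How far have the bond changes come at that point? Judged by how far the bond changes have come at the transition state, 67% on average (under 40% early, over 60% late), the transition state is late; the per cent of the stretch says where it lies on the way, which is another measure. And which of O10-C2 and C2-C9 has come further there? At the transition state, C2-C9 is less advanced than O10-C2.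

Beyond the transition state, the eye goes back to O10-C2 and C2-C9: at 74% of the stretch of the path in which the bonds change the electronic energy at B3LYP-D3(BJ)/def2-SVP in the gas phase is 26.2 kcal/mol above the minimum at the reactant end of the path, with O10-C2 at 2.29 Å (bond order 0.13), C2-C9 at 2.41 Å (0.13). At 74% of that stretch the path is not yet at its end: the energy there lies 7.0 kcal/mol above the minimum at the product end of the path. The step as drawn has a reaction energy in electronic energy between the minima at the two ends of the path at B3LYP-D3(BJ)/def2-SVP in the gas phase that comes to 19.2 kcal/mol.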